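In `C[C:1]1(C)[C:6](c2ccc(C#N)cc2)=[CH:7][CH2:9][S:3]1(=O)=O>>C[C:1](C)=[C:6](c1ccc(C#N)cc1)[CH:7]=[CH2:9].O=[S:3]=O`, two bonds break, C1-S3 and C9-S3, and no bond forms. As drawn, from left to right, this step is a cheletropic loss of sulfur dioxide from a 3-sulfolene to a diene. Read the drawing a little further and you see what happens in the carbon frame: C1-C6 rises to a double bond, C7-C9 rises to a double bond, and C6-C7 drops to a single bond.

Now look at what surrounds these atoms. The reactant is a five-membered ring. C1 carries two methyl groups, C9 is a methylene end, C7 bears one hydrogen, and C6 carries an aryl ring with a cyano group at its para position. S3 holds two oxygens, and it leaves with both of them.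

What do you want to know about this step? Is there an intermediate on the way? How stretched are the two bonds to sulfur at the saddle point? How high is the climb, and where does the step end?

Take the intermediate question straight away: the path runs in one stage. The saddle point has a single imaginary frequency of 298i cm-1.

Next, the geometry. Start with the ring, which has C1-S3 at 1.89 Å at the reactant end of the path and C9-S3 at 1.83 Å. And at the saddle point? The optimised structure has 2.29 Å for C1-S3 and 2.39 Å for C9-S3 at the transition state.

Lengths are one measure, and bond orders are another. Charges are IAO charges and bond orders are Wiberg bond orders in the IAO basis, at B3LYP-D3(BJ)/def2-SVP. The bond order of C1-S3 at the transition state, 0.34, and that of C9-S3, 0.31, are about the same. On average the two breaking bonds stand at 57% of their change in bond order at the transition state. Where does that place the saddle point between the two ends? This is a central transition state. Across the carbon frame, you find a C1-C6 bond order of 1.27 at the transition state, a C7-C9 bond order of 1.41 and a C6-C7 bond order of 1.46.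

What happens to the charge on the atoms that part company? S3 starts with a charge of 1.88 e on S3 at the reactant end of the path and reaches a charge of 1.49 e on S3 at the transition state. C1 starts with a charge of -0.12 e on C1 at the reactant end of the path and reaches a charge of 0.00 e on C1 at the transition state.

Only now do we turn to energies. Keep in mind that unless something else is named, barriers are counted from the reactant at its lowest located minimum and given in electronic energy, in the gas phase, at M06-2X/def2-TZVP//B3LYP-D3(BJ)/def2-SVP. How high is the climb, then? The calculation gives a barrier of 33.2 kcal/mol at M06-2X/def2-TZVP//B3LYP-D3(BJ)/def2-SVP in the gas phase, in electronic energy, above the reactant at its lowest located minimum. What does a polar continuum do to it? Here, going from the gas phase to a conductor-like polarizable continuum model of acetonitrile at B3LYP-D3(BJ)/def2-SVP, in electronic energy, raises the barrier, counted from the reactant at its lowest located minimum, by 2.0 kcal/mol.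

And where does the step end? On the product side stand `C=CC(=C(C)C)c1ccc(C#N)cc1` and `O=S=O`, with a 17.6 kcal/mol reaction energy at M06-2X/def2-TZVP//B3LYP-D3(BJ)/def2-SVP in the gas phase, in electronic energy, between the separate, relaxed molecules of the two sides.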